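How far along its path does the saddle point of this step lie, `[CH2:3]=[NH+:7][CH2-:8].N#Cc1cccc([C:5]#[CH:1])c1>>N#Cc1cccc([C:5]2=[CH:1][CH2:3][NH:7][CH2:8]2)c1`, and how does that compare with other steps of its kind?

Two bonds have to be made, C3-C1 and C8-C5. As drawn, from left to right, this step is a 1,3-dipolar cycloaddition of an azomethine ylide to an alkyne. No bond breaks outright, though two multiple bonds each give up one bond.

Take the partners one at a time, reading the drawing from the left. The ylide is a chain of three heavy atoms: C3, N7 and C8. C3 is a methylene end, joined to N7 by a double bond. N7 carries one hydrogen and the formal positive charge. C8 is the other methylene end, joined to N7 by a single bond, and it carries the formal negative charge. Neither carbon end bears any group beyond its two hydrogens.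

In the alkyne, C1 and C5 are joined by a triple bond. C1 is the terminal carbon and carries one hydrogen. C5 carries a benzene ring, and that ring bears a cyano group meta to the alkyne. The benzene ring and the cyano group are drawn alike on both sides of the arrow.

Now bring the two partners into contact as the labels direct. C3, the methylene end that is double-bonded to nitrogen, joins the terminal carbon C1. C8, the negatively charged end, joins C5, the alkyne carbon that holds the benzene ring. C3-N7 drops to a single bond. C1-C5 drops from a triple to a double bond. Both formal charges are gone from the product, and N7 is a neutral amine nitrogen that keeps its hydrogen.

The product is `N#Cc1cccc([C:5]2=[CH:1][CH2:3][NH:7][CH2:8]2)c1`, a five-membered ring made up of C5, C1, C3, N7 and C8. Its one ring double bond is C1-C5, with the hydrogen on C1 and the benzene ring on C5. C3 and C8 are methylene groups on either side of N7. At the saddle point, the reacting atoms form a ring of five atoms.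

Energies are electronic, at B3LYP-D3(BJ)/def2-SVP in the gas phase, counted from the complex of the two partners; how far a bond has come means the share made of its change in Wiberg bond order between the path's two ends. 1.7 kcal/mol up to the saddle point, -79.4 kcal/mol from end to end of the path. The saddle point has C3-C1 at 2.45 Å (bond order 0.22) and C8-C5 at 2.67 Å (bond order 0.14). On the mean the two forming bonds have come 15% of their way at the saddle point; the 131 steps of its class computed alike show a median of 20%, eight of ten between 15% and 23%: this step lies at the lower edge of that span, within a point of its end. Cut in two at their median reaction energy, -67.7 kcal/mol, these steps part so: the more downhill half has its saddle points at a median of 19%, the other half at 22%: in this class the bonds have come less far at the saddle points of the more downhill steps; this step is of the more downhill half. Three classes computed alike, in the order of their median reaction energies, each with that median and with the median of how far the bonds have come at its saddle points: this step's own class, 131 steps: -67.7 kcal/mol, 20%; 48 steps of the kind an uncatalysed four-centre hydrosilylation of an imine: -28.6 kcal/mol, 46%; 70 steps of the kind a sulfoxide syn elimination: +1.4 kcal/mol, 50%. Eight of ten or more of the steps of this step's class keep within 5 points of its median; allow for as much on a next step of the class; less far the more downhill that next step is. At the more reliable ωB97M-V/def2-TZVP the median reaction energy for the sulfoxide syn elimination would be about +10 kcal/mol in place of +1.4 kcal/mol.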